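The drawing `Clc1ccc(-c2nc3ccccc3n2CCCN2CCC(c3cccc[c:6]3[NH:5][C:3](=[O:2])[CH3:4])CC2)cc1` opens at a chlorine atom on a benzene ring. The ring carbon opposite that chlorine is bonded to the carbon between the two nitrogens of a benzimidazole, and one of those nitrogens carries a propyl chain. The far end of the chain is bonded to the nitrogen of a piperidine ring. The piperidine carbon opposite that nitrogen holds a second benzene ring, and the ring atom C6, beside the point of attachment, bears the nitrogen N5. On N5 sit H5 and an acetyl group, whose carbonyl carbon C3 holds the oxygen O2 and the methyl carbon C4. The motion is a rotation around the bond from carbon to nitrogen in an N-aryl amide. One end of the moving part carries O2 and C4 on C3; the other carries H5 and C6 on N5, and C6 brings along the entire arm of rings and chain. OrbMol v2 (a neural network potential) yielded both geometries and energies. The drawing leaves several matters open. Which group on N5 faces O2 at each end of the turn? By which path do the groups on N5 pass the carbonyl? How far does C3-N5 stretch midway, and does N5 keep its three neighbours in one plane there? Does the acetyl group respond? Does the aryl ring stay still on N5? What does the passage cost, and do the two ends differ in energy? In the first minimum C6 stands on the side of O2, and in the second minimum H5 does. At the saddle point both groups on N5 lean toward O2, one on each face of the carbonyl plane. The dihedral angle O2-C3-N5-H5 goes from about 175° through 69° at the saddle to about 5°. The dihedral angle O2-C3-N5-C6 goes from about 0° in the first minimum to -61° at the transition state and to about 170° in the second minimum. The potential mimics ωB97M-V/def2-TZVPD. C3-N5 comes to 1.45 Å at the transition state, against 1.37 Å in the first minimum and 1.37 Å in the second minimum. At the transition state the angle sum at N5 comes to about 340°; it is 360° in the first minimum and 359° in the second minimum. Two bonds of the acetyl group complete the geometry. At the transition state C3-C4 measures 1.50 Å; it is 1.51 Å in the first minimum and 1.51 Å in the second minimum. C3-O2 runs from 1.21 Å in the first minimum to 1.20 Å at the saddle point and to 1.22 Å in the second minimum. A turn about N5-C6 comes with the motion. The measure is gas-phase electronic energy, from the starting form. The path crosses a saddle point 15.0 kcal/mol above the start. The path was traced from a single starting conformer. End minus start comes to 0.2 kcal/mol, and the two count as level. Just one of the two ways over the top was followed.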